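Notes to self on this step, groups around the reacting atoms included: `c1(-c2c(Cl)cccc2)cc2c(c3C(=O)NC(=O)c13)c1c(cc(c(OC[CH:6]=[CH2:7])[c:4]1)CCCCn1cccc1)n2C>>O=C1NC(c2c3c(n(c4cc(CCCCn5cccc5)c5[c:4]([CH2:7][CH:6]CO5)c34)C)cc(-c3ccccc3Cl)c21)=O`. C4 is a ring carbon drawn with no hydrogen and no substituent, and it is the radical centre of the reactant. One neighbour of C4 is a ring-fusion carbon. The other neighbour carries the allyl ether oxygen. On the other side of that oxygen-bearing carbon sits a ring carbon with a four-carbon chain ending in a pyrrole ring. From the oxygen, a methylene is joined to C6, and C6 is double-bonded to C7, the terminal carbon with two hydrogens. In the product, C7 is a methylene bonded to C4 and C6, and C6 carries the radical and is bonded to the methylene next to oxygen.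

The step is an attack of an aryl radical on an allyl group that closes a six-membered ring.

As drawn, C7-C4 forms and C7-C6 drops to a single bond. How close are C7 and C4 at the saddle point? And how much of the change in C7-C6 shows there?

The reactant has C7-C6 of length 1.32 Å in the path's first minimum. The transition state shows C7-C6 of length 1.35 Å at the saddle and C7-C4 measuring 2.26 Å in the transition structure. The product has C7-C6 of length 1.49 Å at the product end of the path and C7-C4 measuring 1.51 Å at the path's product end.

Now the energies: what is the barrier, and where does the step finish? For these numbers, values are gas-phase free energy (1 atm, 298 K, low modes treated after Grimme), counted from the starting minimum. Behind both energies and geometries stands a neural network potential, OrbMol v2. The calculation finds a barrier of 7.9 kcal/mol. For the step as a whole, it puts a -30.9 kcal/mol reaction energy, between the minima at either end. One starting conformer stands behind the barrier. The potential was built to copy ωB97M-V with def2-TZVPD.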